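Before I plan anything around this step, I look at what sits where. In the azide `COC(=O)[N:8]=[N+:7]=[N-:4]`, N8 carries a methoxycarbonyl group, N7 stands in the middle of the nitrogen chain, and N4 is the bare end. In the alkyne `COC(=O)OC[C:2]#[CH:1]`, C1 is the end of the triple bond and bears only its hydrogen, while C2 carries a methylene group that leads through an oxygen to a methyl carbonate. Drawn as a whole, the step is `COC(=O)[N:8]=[N+:7]=[N-:4].COC(=O)OC[C:2]#[CH:1]>>COC(=O)OC[c:2]1[n:8](C(=O)OC)[n:7][n:4][cH:1]1`.

The step drawn here, read from left to right, is a 1,3-dipolar cycloaddition of an azide to an alkyne.

N8-C2 forms and N4-C1 forms in the same step. The product holds a five-membered ring of three nitrogens and two carbons, with the methoxycarbonyl group and the side chain on neighbouring ring atoms.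

That much I can draw. The height of the barrier I cannot. How high is it, and how far does the number differ from one level to another? How much energy comes out at the end?

The saddle point and the minima on both sides were optimised at B3LYP-D3(BJ)/def2-SVP, and each other level here is a single point on those structures. What follows is electronic energy at B3LYP-D3(BJ)/def2-SVP in the gas phase, with each barrier counted from the separated molecules, wherever nothing else is named. The geometry's own level gives a 12.1 kcal/mol barrier at B3LYP-D3(BJ)/def2-SVP in the gas phase, in electronic energy, above the separated molecules. A single point on the same structures gives a 19.2 kcal/mol barrier at M06-2X/6-311+G(d,p)//B3LYP-D3(BJ)/def2-SVP in the gas phase, in electronic energy, above the separated molecules. The remaining level gives a 22.5 kcal/mol barrier at M06-2X/def2-TZVP//B3LYP-D3(BJ)/def2-SVP in the gas phase, in electronic energy, above the separated molecules.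

Now the other end of the path, the product against the two starting molecules. The geometry's own level puts this at a reaction energy of -70.1 kcal/mol at B3LYP-D3(BJ)/def2-SVP in the gas phase, in electronic energy, between the separate, relaxed molecules of the two sides. The first single point has a reaction energy of -67.7 kcal/mol at M06-2X/6-311+G(d,p)//B3LYP-D3(BJ)/def2-SVP in the gas phase, in electronic energy, between the separate, relaxed molecules of the two sides. The second has a reaction energy of -64.5 kcal/mol at M06-2X/def2-TZVP//B3LYP-D3(BJ)/def2-SVP in the gas phase, in electronic energy, between the separate, relaxed molecules of the two sides.

Anyone quoting a barrier for this step needs the gap between levels spelled out, one level at a time. With B3LYP-D3(BJ)/def2-SVP as the reference, M06-2X/6-311+G(d,p)//B3LYP-D3(BJ)/def2-SVP gives a barrier, counted from the separated molecules, that is 7.1 kcal/mol higher, in electronic energy in the gas phase. For the remaining level, with B3LYP-D3(BJ)/def2-SVP as the reference, M06-2X/def2-TZVP//B3LYP-D3(BJ)/def2-SVP gives a barrier, counted from the separated molecules, that is 10.4 kcal/mol higher, in electronic energy in the gas phase.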